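Take this reaction, `Cl[C:9]#[N+:2][O-:5].C[C:8](C)=[N:6]CC#N>>C[C:8]1(C)[O:5][N:2]=[C:9](Cl)[N:6]1CC#N`, and start with what sits on the reacting atoms. On the left you have two molecules. What does C9 carry in the first of them, `[O-:5][N+:2]#[C:9]Cl`? A chlorine atom, and that is its one substituent: C9 is joined to the chlorine on one side and by a triple bond to N2 on the other. N2 bears a formal positive charge, and O5, bonded to N2, bears a formal negative charge. Now the second molecule, `C[C:8](C)=[N:6]CC#N`. What about C8? It carries two methyl groups and is doubly bonded to N6. And N6? Besides C8 it holds a methylene carbon, and that methylene carries a cyano group, so the cyano group stands one carbon away from N6. You will find no hydrogen atom on C9, C8 or N6.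

As drawn, from left to right, this step is a 1,3-dipolar cycloaddition of a nitrile oxide to an imine.

Which bonds have to change? Go through them by their atoms. C9-N6 forms, a new bond between the carbon that bears the chlorine and the imine nitrogen. O5-C8 forms, a new bond between the oxygen and the carbon that bears the two methyl groups. C9-N2 drops to a double bond. N6-C8 drops to a single bond. The O5-N2 bond is drawn single on both sides of the arrow. No bond is lost in the drawn structures, and the cyano group keeps its triple bond.

What do you get on the right? The product is `C[C:8]1(C)[O:5][N:2]=[C:9](Cl)[N:6]1CC#N`, a molecule with a ring of five atoms, which you can walk around as C8, O5, N2, C9 and N6. Where have the substituents ended up? C8 still holds both methyl groups, and it is now bonded to O5 and N6 as well. C9 still holds its chlorine, and it is doubly bonded to N2. N6 still holds the methylene carbon with the cyano group, and it now has single bonds to C8 and C9. The formal charges on N2 and O5 are gone from the drawn product.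

The calculation followed the path from the saddle point down to both ends. At that saddle point, the reacting atoms form a ring of five atoms. So how far have C9-N6 and O5-C8 come there, and where does this step stand among its like?

At B3LYP-D3(BJ)/def2-SVP in the gas phase: electronic energies, counted from the complex of the two partners; a bond's progress is the share made of its change in Wiberg bond order between the path's two ends. The barrier comes to 11.2 kcal/mol, the reaction energy to -41.5 kcal/mol. The saddle point in numbers: C9-N6 2.09 Å (bond order 0.28) and O5-C8 2.52 Å (bond order 0.13). 20%: so far, on the mean, the two forming bonds have come at the saddle point; over 43 steps of the class, computed alike, the median is 24%, and the middle eight tenths run from 20% to 27%: this step lies at the lower edge of that span, within a point of its end. Halved at the median of their reaction energies, -33.2 kcal/mol, these steps show a median of 23% at the saddle points of the more downhill half and of 25% in the other half: in this class the bonds have come less far at the saddle points of the more downhill steps; this step is of the more downhill half. Three classes, computed alike and ordered by their median reaction energies, each with that median and, behind it, the median of how far the bonds have come at its saddle points: a gas-phase four-centre addition of a single alcohol molecule across the two carbons of a ketene, 31 steps: -38.8 kcal/mol, 46%; this step's class, 43 steps: -33.2 kcal/mol, 24%; a Cope rearrangement, 509 steps: -2.0 kcal/mol, 49%. On a next step of this step's class allow for 4 points to either side of the class's median: eight of ten or more of its steps lie within that; less far the more downhill that next step is.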